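At the reactant end of the path, before any bond has started to change, there is a single molecule, and every bond in it stands as drawn. The step as drawn is `C[C:8]1=[C:4](Br)[C@H:6]2[O:3][C:11](=O)[C@:5]1(F)[CH:7]=[CH:2]2>>O=[C:11]=[O:3].C[c:8]1[c:5](F)[cH:7][cH:2][cH:6][c:4]1Br`. The step drawn here, read from left to right, is a retro-Diels-Alder loss of carbon dioxide from the bicyclic adduct of a 2-pyrone and an alkyne.

What is the molecule on the left? It has two bridgehead carbons, C5 and C6, joined by three bridges of two atoms each. The bridge through C8 and C4 carries a drawn double bond, C8-C4. The bridge through C7 and C2 carries another, C7-C2. The third bridge is the ester group: C11 bears the carbonyl oxygen and is bonded to C5, and the ring oxygen O3 is bonded to C6. Each pair of bridges closes a six-membered ring, which makes three such rings in the drawn molecule.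

What does the molecule carry at the atoms that change? C5 bears fluorine and no hydrogen. C6 bears one hydrogen. C8, next to C5, bears a methyl group, and C4, next to C6, bears bromine. C7 and C2 each bear one hydrogen, and C7 is the neighbour of C5, C2 the neighbour of C6.

Which bonds break? There are two, C5-C11 and C6-O3, one at each bridgehead, and each of them ties the ester bridge to the carbon frame. No bond forms between atoms that were apart on the left.

What becomes of the ester bridge? Cut free at both ends, it departs as carbon dioxide. O3-C11 rises to a double bond, and C11 then has two double bonds to oxygen.

What becomes of the six carbons left behind? They close the benzene ring of the product, in the order C5, C7, C2, C6, C4, C8. C5-C7, C5-C8, C2-C6 and C6-C4, drawn single on the left, each gain double-bond character. C7-C2 and C8-C4, drawn double on the left, become bonds of the same benzene ring. All the groups stay where they were: fluorine on C5, methyl on C8, bromine on C4, so the methyl carbon C8 stands between the two halogen-bearing carbons. C7, C2 and C6 each keep their hydrogen.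

Energies are electronic, at B3LYP-D3(BJ)/def2-SVP in the gas phase, counted from the minimum at the reactant end of the path; how far a bond has come means the share made of its change in Wiberg bond order between the path's two ends. The step has a barrier of 14.2 kcal/mol and a reaction energy of -54.8 kcal/mol. At the saddle point C5-C11 measures 1.77 Å (bond order 0.61) and C6-O3 measures 1.91 Å (bond order 0.46).

There the two breaking bonds have come 39% of their way on the mean; in its class, 372 steps computed alike, the median is 39% and eight of ten lie between 36% and 41%: this step lies inside that span. Of these steps the half with a reaction energy of -53.4 kcal/mol or under has its saddle points at a median of 39%, the other half at 39%: within a point of each other: in this class the two halves do not part; this step is of the more downhill half. Beside two other classes computed alike, from the most downhill on, each with its median reaction energy and the median of how far the bonds have come at its saddle points: this step's class, 372 steps: -53.4 kcal/mol, 39%; a [2,3]-sigmatropic rearrangement of an allylic sulfoxide or selenoxide (the Mislow-Evans type), 97 steps: -10.3 kcal/mol, 45%; a five-centre loss of nitrous acid from a nitroalkane, 46 steps: +17.8 kcal/mol, 61%.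

In 0 of every 100 steps of this step's class the bond that stands in C5-C11's place is further along at the saddle point than the one in C6-O3's, in 83 the other way round; in 17 the two are level or no call can be made; in this step C6-O3 is the further along. In this step's class the bonds have come within 3 points of the class's median in eight of ten or more of the steps: so much to allow for on a next step of the class. At the more reliable ωB97M-V/def2-TZVP the median reaction energy for the [2,3]-sigmatropic rearrangement of an allylic sulfoxide or selenoxide would be about -1 kcal/mol in place of -10.3 kcal/mol. In solution an allylic sulfoxide is as a rule more stable than its sulfenate, so that rearrangement usually runs slightly uphill.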